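`Cl[C:2]#[N+:4][N-:1]c1ccccc1.C[C@@H](C(F)(F)F)[CH:9]=[O:8]`

The chain of C2, N4 and N1 in `Cl[C:2]#[N+:4][N-:1]c1ccccc1` carries a chlorine atom on C2 and a phenyl group on N1; N4, in the middle, bears a formal positive charge and N1 a formal negative charge, and C2 is triply bonded to N4. In `C[C@@H](C(F)(F)F)[CH:9]=[O:8]`, C9 is the carbon of an aldehyde group, doubly bonded to O8 and carrying one hydrogen; next to C9 stands a stereogenic carbon with a methyl group and a trifluoromethyl group. The reaction as drawn is `Cl[C:2]#[N+:4][N-:1]c1ccccc1.C[C@@H](C(F)(F)F)[CH:9]=[O:8]>>C[C@@H](C(F)(F)F)[C@@H:9]1[N:1](c2ccccc2)[N:4]=[C:2](Cl)[O:8]1`. The step drawn here, read from left to right, is a 1,3-dipolar cycloaddition of a nitrile imine to a carbonyl group. Two bonds form, C2-O8 and N1-C9, and they close a five-membered ring of C2, N4, N1, C9 and O8. O8-C9 drops to a single bond. C2-N4 is drawn as a double bond in the ring, and the formal charges on N4 and N1 are gone. C2 keeps its chlorine atom, N1 keeps its phenyl group, and C9 keeps its hydrogen and its side chain, so C9 ends up bonded to both O8 and N1. N4 forms no new bond and stands in the ring between C2 and N1. What stays open is where the transition state lies on the path and how high it stands.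

Unless something else is named, an energy here is an electronic energy at B3LYP-D3(BJ)/def2-SVP in the gas phase and a barrier is counted from the complex of the two partners. By bond order is meant the Wiberg bond order in the IAO basis. Where do C2 and O8, and N1 and C9, stand near the start of the stretch of the path in which the bonds change, and at what energy? Once 1% of the stretch of the path in which the bonds change lies behind, the electronic energy at B3LYP-D3(BJ)/def2-SVP in the gas phase has come to 3.7 kcal/mol above the complex of the two partners; C2-O8 measures 2.56 Å (bond order 0.04), N1-C9 measures 2.57 Å (0.08). Where does the transition state lie? 49% of the stretch of the path in which the bonds change lies before the transition state. How high does it stand? The calculation gives a barrier of 7.2 kcal/mol at B3LYP-D3(BJ)/def2-SVP in the gas phase, in electronic energy, above the complex of the two partners, alongside a barrier of 7.3 kcal/mol at ωB97M-V/def2-TZVP//B3LYP-D3(BJ)/def2-SVP in the gas phase, in electronic energy, above the complex of the two partners. How far have the two forming bonds come at that point? The two forming bonds have made 24% of their change in bond order at the transition state, on average: by that measure (under 40% early, over 60% late) it is early; where it lies on the way, in per cent of the stretch, is another measure. The path has a single stage. Where do C2 and O8, and N1 and C9, stand near the close of that stretch, and at what energy? Once 97% of the stretch of the path in which the bonds change lies behind, the electronic energy at B3LYP-D3(BJ)/def2-SVP in the gas phase has come to 31.1 kcal/mol below the complex of the two partners; C2-O8 measures 1.40 Å (bond order 0.99), N1-C9 measures 1.64 Å (0.87). The path goes on beyond the point at 97% of that stretch: the energy there is still 17.4 kcal/mol above the minimum at the product end of the path. The step has a reaction energy of -48.5 kcal/mol at B3LYP-D3(BJ)/def2-SVP in the gas phase, in electronic energy, between the minima at the two ends of the path. B3LYP-D3(BJ)/def2-SVP puts this step's reaction energy too high: on the same geometries ωB97M-V/def2-TZVP gives -58.0 kcal/mol.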